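What does this boron adduct do, atom by atom, and what can its barrier tell me about a further step of the same class?

Good question, and the answer starts with the groups on and next to the reacting atoms, which you can read straight off the drawing: `C[N+:2]([B-:8](F)(F)[CH2:5][C:9](c1cccc(F)c1)=[CH2:1])=[CH2:7]>>C[N:2]([B:8](F)F)[CH2:7][CH2:1][C:9](c1cccc(F)c1)=[CH2:5]`.

The step drawn here, read from left to right, is a transfer of the allyl group from boron to the imine carbon within the adduct of an allylborane with an imine, over a ring of six, giving an aminoborane.

In the reactant, B8 carries two fluorine atoms, the nitrogen N2 and the methylene carbon C5, and it bears a formal negative charge. N2 bears the formal positive charge. Beside B8, it holds a methyl group and a double bond to C7, a methylene end. C5 links the boron to C9. C9 carries a phenyl ring with one fluorine meta to C9, and it has a double bond to C1, a second methylene end.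

Now compare the two sides of the drawing. C1-C7 forms and C5-B8 breaks. C9-C5 rises to a double bond, C1-C9 drops to a single bond, and N2-C7 drops to a single bond as well. The product has no formal charges. Its B8 has three neighbours: two fluorine atoms and N2. Its N2 also has three: the methyl group, B8 and C7. C7 and C1 now form a two-carbon link from N2 to C9, and C5 is the methylene end on C9. At the saddle point, the reacting atoms B8, N2, C7, C1, C9 and C5 form a ring of six, a chair.

Every barrier here is an electronic energy at B3LYP-D3(BJ)/def2-SVP; every structure stays as optimised in the gas phase; a solvent model changes the energy alone; every barrier is taken from the reactant at its lowest located minimum. This step has a barrier of 4.1 kcal/mol in the gas phase and one of 5.6 kcal/mol in a conductor-like polarizable continuum model of acetonitrile: the change of medium shifts the barrier by +1.5 kcal/mol. Taking the 192 counted steps of the class together, eight of ten shifts lie from +1.1 kcal/mol to +3.1 kcal/mol, around a median of +2.0 kcal/mol; this step, itself counted, lies within that span. For a further step that belongs to this class, its barrier in the gas phase plus 2.0 kcal/mol stands for the one in the conductor-like model of acetonitrile, in most cases within 1.1 kcal/mol, the span's greatest distance from the median; that margin is on the change of medium alone; at 1.1 kcal/mol the margin is over half of the median's 2.0 kcal/mol: the rule says which way the barrier shifts rather than how far. On the present step 4.1 kcal/mol plus 2.0 kcal/mol comes out at 6.1 kcal/mol; the calculation in the conductor-like model of acetonitrile gives 5.6 kcal/mol, and that leaves 0.5 kcal/mol, inside the margin; had nothing been added, 1.5 kcal/mol would lie between the two.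

How often such an estimate holds was counted on some computed cases of the class; for further cases it may hold less often.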